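`CC[C:2]#[N+:6][N-:8]C.Cl[C:1]#[CH:4]`

Let us start with the bonds. C2-C1 forms and N8-C4 forms, and that joins `CC[C:2]#[N+:6][N-:8]C` and `[CH:4]#[C:1]Cl` into `CC[c:2]1[n:6][n:8](C)[cH:4][c:1]1Cl`. We can read the rest off the drawing. C2 carries the ethyl group and is tied to N6, which in turn is tied to N8, the nitrogen with the methyl group. C1 carries the chlorine and C4 carries the hydrogen. In the product the five atoms sit in one ring, with the chlorine next to the ethyl-bearing carbon.

Now we want a height for the saddle point, and here we have to be careful with the word barrier. How high is it, and in which kind of energy do we quote it? What does each thermal term do to the figure? Let us fix our convention on the board: what follows is electronic energy at ωB97M-V/def2-TZVP on geometries from B3LYP-D3(BJ)/def2-SVP in the gas phase wherever nothing else is named, with each barrier counted from the complex of the two partners.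

On that footing the calculation finds a barrier of 12.0 kcal/mol in electronic energy above the complex of the two partners at ωB97M-V/def2-TZVP//B3LYP-D3(BJ)/def2-SVP in the gas phase. We take the vibrations in next, and going from electronic energy to electronic energy with zero-point energy at B3LYP-D3(BJ)/def2-SVP in the gas phase moves the barrier, counted from the complex of the two partners, by 0.2 kcal/mol, which counts as about the same. Written out as a height, that is a barrier of 11.8 kcal/mol in electronic energy with zero-point energy above the complex of the two partners at ωB97M-V/def2-TZVP//B3LYP-D3(BJ)/def2-SVP in the gas phase.

We move one line down the board. For this step we get a barrier of 11.0 kcal/mol in enthalpy above the complex of the two partners at ωB97M-V/def2-TZVP//B3LYP-D3(BJ)/def2-SVP in the gas phase. The enthalpy of activation is the difference in heat content between the saddle point and the starting point, with the thermal energy of all motions counted in.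

What happens when we move on to free energy? With every mode treated as a harmonic oscillator, going from electronic energy to free energy (harmonic, 1 atm) at B3LYP-D3(BJ)/def2-SVP in the gas phase raises the barrier, counted from the complex of the two partners, by 1.9 kcal/mol. The height itself then stands as a barrier of 13.9 kcal/mol in free energy (harmonic, 1 atm) above the complex of the two partners at ωB97M-V/def2-TZVP//B3LYP-D3(BJ)/def2-SVP in the gas phase.

The soft vibrations are the next thing to look at. With them handled differently, going from electronic energy to free energy (low modes after Grimme, 1 atm) at B3LYP-D3(BJ)/def2-SVP in the gas phase moves the barrier, counted from the complex of the two partners, by 1.0 kcal/mol, which counts as about the same. That leaves us with a barrier of 13.0 kcal/mol in free energy (low modes after Grimme, 1 atm) above the complex of the two partners at ωB97M-V/def2-TZVP//B3LYP-D3(BJ)/def2-SVP in the gas phase.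

One entry is still open on our board, the standard state. With the soft modes corrected, the computed value is a barrier of 13.0 kcal/mol in free energy (low modes after Grimme, 1 M) above the complex of the two partners at ωB97M-V/def2-TZVP//B3LYP-D3(BJ)/def2-SVP in the gas phase. For the plain harmonic treatment we write down a barrier of 13.9 kcal/mol in free energy (harmonic, 1 M) above the complex of the two partners at ωB97M-V/def2-TZVP//B3LYP-D3(BJ)/def2-SVP in the gas phase.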